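In `FC(F)(F)[C:4]#[N+:2][S-:5].C1C[C:7](=[O:3])CCO1>>FC(F)(F)[C:4]1=[N:2][S:5][C:7]2(CCOCC2)[O:3]1`, a trifluoromethyl group sits on C4, and C4 is joined by a triple bond to N2. N2 carries the formal positive charge, and the terminal S5 carries the formal negative charge. The second molecule is a six-membered cyclic ketone with one ring oxygen. Its carbonyl group consists of C7 and O3, and a methylene group stands on each side of C7. The step drawn here, read from left to right, is a 1,3-dipolar cycloaddition of a nitrile sulfide to a carbonyl group. Two bonds form, C4-O3 and S5-C7. O3-C7 drops to a single bond, and C4-N2, drawn triple in the nitrile sulfide, is drawn double in the product. The product holds a new five-membered ring, which shares one carbon with the original six-membered ring.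

How high is the saddle point on the way to this product? And how many different numbers can be quoted for that one saddle point? A reference has to be fixed for the answer: the level is ωB97M-V/def2-TZVP//B3LYP-D3(BJ)/def2-SVP in the gas phase and the energies are given in electronic energy, unless something else is named; a barrier is counted from the separated molecules. On this footing, the calculation arrives at a barrier in electronic energy above the separated molecules at ωB97M-V/def2-TZVP//B3LYP-D3(BJ)/def2-SVP in the gas phase that comes to 6.3 kcal/mol.

What happens to this number when the structures stay and the method of evaluating their energy changes? Keeping the structures of the saddle point and of the minima on both sides as B3LYP-D3(BJ)/def2-SVP gave them, the barrier in electronic energy above the separated molecules in the gas phase is 3.8 kcal/mol at B3LYP-D3(BJ)/def2-SVP, 10.8 kcal/mol at B3LYP/6-31G(d), 5.8 kcal/mol at M06-2X/6-31G(d), 8.6 kcal/mol at ωB97X-D/6-311+G(d,p) and 6.3 kcal/mol at ωB97M-V/def2-TZVP. Three of these values can also be compared directly with the level that supplied the geometries. Set against B3LYP-D3(BJ)/def2-SVP, B3LYP/6-31G(d)//B3LYP-D3(BJ)/def2-SVP raises the barrier, counted from the separated molecules, by 7.0 kcal/mol, both in electronic energy in the gas phase. In the second comparison, set against B3LYP-D3(BJ)/def2-SVP, M06-2X/6-31G(d)//B3LYP-D3(BJ)/def2-SVP raises the barrier, counted from the separated molecules, by 2.0 kcal/mol, both in electronic energy in the gas phase. In the third, set against B3LYP-D3(BJ)/def2-SVP, ωB97X-D/6-311+G(d,p)//B3LYP-D3(BJ)/def2-SVP raises the barrier, counted from the separated molecules, by 4.8 kcal/mol, both in electronic energy in the gas phase.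

The surrounding medium is the remaining variable, with two solvents and two continuum treatments of each. For the first solvent, going from the gas phase to a conductor-like polarizable continuum model of acetonitrile at B3LYP-D3(BJ)/def2-SVP, in electronic energy, raises the barrier, counted from the separated molecules, by 2.5 kcal/mol, and going from the gas phase to the SMD (solvation model based on density) continuum model of acetonitrile at B3LYP-D3(BJ)/def2-SVP, in electronic energy, raises the barrier, counted from the separated molecules, by 2.9 kcal/mol. For the second solvent, going from the gas phase to a conductor-like polarizable continuum model of toluene at B3LYP-D3(BJ)/def2-SVP, in electronic energy, raises the barrier, counted from the separated molecules, by 1.4 kcal/mol, and going from the gas phase to the SMD (solvation model based on density) continuum model of toluene at B3LYP-D3(BJ)/def2-SVP, in electronic energy, raises the barrier, counted from the separated molecules, by 2.5 kcal/mol.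

Where does the step lead once C4-O3 and S5-C7 are in place? The calculation assigns the step a -40.9 kcal/mol reaction energy in electronic energy between the minima at the two ends of the path at ωB97M-V/def2-TZVP//B3LYP-D3(BJ)/def2-SVP in the gas phase. The step also carries a -30.1 kcal/mol reaction energy in electronic energy between the minima at the two ends of the path at B3LYP-D3(BJ)/def2-SVP in the gas phase.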